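Look at which groups sit on the reacting atoms in `Clc1ccccc1-[c:2]1[n:6][n:11][cH:7][n:5][n:10]1.CO[C:4]#[CH:9]>>CO[C:4]1=[CH:9][C@:2]2(c3ccccc3Cl)[N:6]=[N:11][C@H:7]1[N:5]=[N:10]2`. C2 carries the chlorophenyl group, with its chlorine next to the point of attachment, and C7 carries a hydrogen. These two carbons stand opposite each other in a six-membered ring whose other four atoms are nitrogens. On the alkyne, C4 carries the methoxy group and C9 a bare hydrogen. The step drawn here, read from left to right, is a Diels-Alder reaction of an azine with an alkyne. Two bonds form, C2-C9 and C7-C4, and these bridge the ring from one side to the other. N6-N11 rises to a double bond, and so does N5-N10.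

The forecaster reasoned that a ring with four nitrogens would be strongly electron-poor. It expected the methoxy group on C4 to make the alkyne a good donor and to lower the barrier. Against that it expected a cost from losing aromatic stabilisation in the ring and from bending the linear alkyne. For the reaction energy, the forecaster reasoned that two new sigma bonds would outweigh the lost alkyne pi bond and the ring's pi system. It expected the weakly bonded azo units and the missing aromatic stabilisation of the product to keep the energy release real but undramatic.

Now to put a number on the climb. The setting, unless another is named: electronic energy, ωB97M-V/def2-TZVP//B3LYP-D3(BJ)/def2-SVP, the gas phase, with a barrier measured from the separated molecules. The saddle point of this step has a barrier that comes to 15.6 kcal/mol above the separated molecules, in electronic energy at ωB97M-V/def2-TZVP//B3LYP-D3(BJ)/def2-SVP in the gas phase. On the height of that climb, the blind forecast of 18.0 kcal/mol for the barrier in electronic energy above the separated molecules at ωB97M-V/def2-TZVP//B3LYP-D3(BJ)/def2-SVP in the gas phase turned out 2.4 kcal/mol too high.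

A practical chemist will want to see other levels of theory beside it. Keeping the structures of the saddle point and of the minima on both sides as B3LYP-D3(BJ)/def2-SVP gave them, the barrier in electronic energy above the separated molecules in the gas phase is 10.8 kcal/mol at B3LYP-D3(BJ)/def2-SVP, 14.6 kcal/mol at B3LYP-D3(BJ)/def2-TZVP, 7.7 kcal/mol at PBE0-D3(BJ)/def2-SVP, 10.9 kcal/mol at PBE0-D3(BJ)/def2-TZVP and 15.6 kcal/mol at ωB97M-V/def2-TZVP. Taking the shifts one by one, with B3LYP-D3(BJ)/def2-SVP as the reference, B3LYP-D3(BJ)/def2-TZVP//B3LYP-D3(BJ)/def2-SVP gives a barrier, counted from the separated molecules, that is 3.8 kcal/mol higher, in electronic energy in the gas phase. Next, with B3LYP-D3(BJ)/def2-SVP as the reference, PBE0-D3(BJ)/def2-SVP//B3LYP-D3(BJ)/def2-SVP gives a barrier, counted from the separated molecules, that is 3.1 kcal/mol lower, in electronic energy in the gas phase. Finally, with B3LYP-D3(BJ)/def2-SVP as the reference, PBE0-D3(BJ)/def2-TZVP//B3LYP-D3(BJ)/def2-SVP moves the barrier, counted from the separated molecules, by no more than 0.1 kcal/mol, in electronic energy in the gas phase: the two values count as about the same.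

That leaves where the step leads. The path shows a reaction energy that comes to -39.2 kcal/mol between the minima at the two ends of the path, in electronic energy at ωB97M-V/def2-TZVP//B3LYP-D3(BJ)/def2-SVP in the gas phase. It also shows a reaction energy that comes to -35.2 kcal/mol between the minima at the two ends of the path, in electronic energy at B3LYP-D3(BJ)/def2-SVP in the gas phase. The step has a reaction energy that comes to -50.0 kcal/mol between the separate, relaxed molecules of the two sides, in electronic energy at ωB97M-V/def2-TZVP//B3LYP-D3(BJ)/def2-SVP in the gas phase. The blind forecast of -28.0 kcal/mol for the reaction energy in electronic energy between the separate, relaxed molecules of the two sides at ωB97M-V/def2-TZVP//B3LYP-D3(BJ)/def2-SVP in the gas phase turned out 22.0 kcal/mol too high.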